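`CC(=O)O[CH2:2][CH2:9][Se@:4](C)=[O:6]`

Begin with the ring of five reacting atoms at the saddle point: H2, C2, C9, Se4 and O6. Where do these atoms come from? Here is the step as drawn: `CC(=O)O[CH2:2][CH2:9][Se@:4](C)=[O:6]>>CC(=O)O[CH:2]=[CH2:9].C[Se:4][OH:6]`. The step drawn here, read from left to right, is a selenoxide syn elimination.

Look at the reactant, `CC(=O)O[CH2:2][CH2:9][Se@:4](C)=[O:6]`, and read along its chain. You have two carbons, C2 and C9, joined by a single bond. C2 carries the acetate group through its ester oxygen, and it also bears two hydrogens, one of which is H2. C9 is a methylene group, and its other bond runs to Se4. What sits on the selenium? Se4 bears C9, a methyl group and O6, with O6 drawn on a double bond, and the drawing gives Se4 a defined stereo configuration. Every species in the scheme is drawn neutral, with no formal charge on any atom.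

How many bonds are involved? Five: one forms, two break and two change their order. None of the bonds inside the acetate group or the methyl group is among them.

What happens on the carbon side? The H2-C2 bond breaks, the C9-Se4 bond breaks, and the C2-C9 bond rises to a double bond. That gives `[CH2:9]=[CH:2]OC(C)=O`, where C2 bears the acetate group and C9 is a terminal methylene end. And on the selenium side? The new H2-O6 bond forms and the Se4-O6 bond drops to a single bond. That gives `C[Se:4][OH:6]`, where Se4 bears the methyl group and O6, and O6 bears the former H2.

In this class one molecule passes through the saddle point; level, geometries and harmonic frequencies: B3LYP-D3(BJ)/def2-SVP, gas phase; both barriers count from the reactant at its lowest located minimum. Added here is the change in zero-point energy, the energy that a molecule's vibrations keep even at absolute zero. In electronic energy 22.3 kcal/mol, with zero-point energy 18.5 kcal/mol: this reaction's correction comes to -3.8 kcal/mol. 69 reactions of the class are counted: their median correction is -3.6 kcal/mol, and four of five run from -3.9 kcal/mol to -3.3 kcal/mol. For a further reaction of the class: its electronic barrier less 3.6 kcal/mol, margin 0.3 kcal/mol: enough in at least four of five counted reactions. For this reaction the median correction gives 18.7 kcal/mol, the computed barrier 18.5 kcal/mol: a gap of 0.2 kcal/mol, inside the margin. B3LYP-D3(BJ)/def2-SVP puts this step's electronic barrier too low: on the same geometries ωB97M-V/def2-TZVP gives 31.5 kcal/mol.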